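`CC(=O)[C:4]#[N+:2][O-:8].C[C:6]#[C:1]C(F)(F)F`

Two bonds have to be made here: C4-C6 forms and O8-C1 forms. Nothing is drawn as breaking outright. The partners are `CC(=O)[C:4]#[N+:2][O-:8]`, which carries an acetyl group on C4 and a formal negative charge on O8, and `C[C:6]#[C:1]C(F)(F)F`, an alkyne with a methyl group on C6 and a trifluoromethyl group on C1. The product is `CC(=O)[c:4]1[n:2][o:8][c:1](C(F)(F)F)[c:6]1C`, a five-membered ring in which C4 sits next to the methyl-bearing C6 and O8 sits next to the trifluoromethyl-bearing C1. The whole change reads `CC(=O)[C:4]#[N+:2][O-:8].C[C:6]#[C:1]C(F)(F)F>>CC(=O)[c:4]1[n:2][o:8][c:1](C(F)(F)F)[c:6]1C`.

In the drawn structures the triple bond C6-C1 ends up as a ring bond of the product, and the triple bond C4-N2 likewise becomes part of the ring. The atoms C4, N2 and O8 of one partner meet C6 and C1 of the alkyne, so the reacting atoms close a ring of five atoms at the transition state.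

What does a bench chemist want to know from such a calculation? How many stages does the path have? Where on it does the transition state lie? How high is the climb? And how do the two new bonds stand at chosen points on the way?

Two conventions come in here. For all that concerns how far a bond has come, by bond order is meant the Wiberg bond order in the IAO basis. For the energies, the level is B3LYP-D3(BJ)/def2-SVP in the gas phase and the energies are given in electronic energy, unless something else is named; a barrier is counted from the complex of the two partners.

On the number of stages, the path has a single stage. As for the top of the hill, the transition state lies at 24% of the stretch of the path in which the bonds change, and judged by how far the bond changes have come, the transition state is early. The calculation finds a barrier in electronic energy above the complex of the two partners at B3LYP-D3(BJ)/def2-SVP in the gas phase that comes to 17.5 kcal/mol. A single-point energy on the same geometry yields a barrier in electronic energy above the complex of the two partners at ωB97M-V/def2-TZVP//B3LYP-D3(BJ)/def2-SVP in the gas phase that comes to 19.1 kcal/mol.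

Now to the two new bonds, each taken by itself. For the carbon-carbon bond, C4-C6 reaches half of its change at 47% of the stretch of the path in which the bonds change. For the carbon-oxygen bond, O8-C1 reaches half of its change at 57% of that stretch.

The middle of the stretch is a good place to look at both contacts side by side, with the energy that goes with them: at 50% of the stretch of the path in which the bonds change the electronic energy at B3LYP-D3(BJ)/def2-SVP in the gas phase is 6.6 kcal/mol above the complex of the two partners, with C4-C6 at 1.93 Å (bond order 0.66), O8-C1 at 2.08 Å (0.47).

What remains is the product end, where the thing to look at is whether the two contacts have reached the lengths of ordinary ring bonds and where the energy stands relative to the starting complex. Close to the end of the path, at 96% of that stretch the energy is -52.0 kcal/mol, with C4-C6 at 1.51 Å (bond order 1.13), O8-C1 at 1.50 Å (0.99).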